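`C[C:7](=[O:4])[O:8][CH2:5][CH2:3]CCl>>C[C:7]([OH:4])=[O:8].ClC[CH:3]=[CH2:5]`

`C[C:7](=[O:4])[O:8][CH2:5][CH2:3]C(F)(F)F>>C[C:7]([OH:4])=[O:8].FC(F)(F)[CH:3]=[CH2:5]`

As drawn, from left to right, either reaction is an ester pyrolysis (syn elimination of an acid from a carboxylic or carbonic ester).

The 3-chloropropyl member and the 3,3,3-trifluoropropyl member share the acetyl part and the reacting atoms. Each starts from an acetate ester: C7 is the carbonyl carbon, double-bonded to O4 and single-bonded to O8, and O8 carries a propyl chain through its methylene carbon C5. C3 is the next carbon of that chain and holds H3. In both members one bond forms and two break: H3-O4 forms, H3-C3 breaks and C5-O8 breaks. C3-C5 rises to a double bond, O8-C7 rises to a double bond, and C7-O4 drops to a single bond. H3, C3, C5, O8, C7 and O4 form a ring of six atoms at the transition state. The one change lies on C3, an atom of that ring: its substituent is a chloromethyl group in the 3-chloropropyl member, with the chlorine on the carbon next to C3, and a trifluoromethyl group in the 3,3,3-trifluoropropyl member, with the three fluorines on the carbon next to C3. Neither group has a bond that forms or breaks. The products are acetic acid in both members, with the former H3 on O4, and an alkene: allyl chloride from the 3-chloropropyl member, and from the 3,3,3-trifluoropropyl member the ethene that bears the trifluoromethyl group on C3.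

Which barrier is the lower is said only for gaps over 1.0 kcal/mol; both media use one set of geometries, optimised in the gas phase; for either member a barrier is the height above the reactant at its lowest located minimum; all barriers here are electronic energies from one level, B3LYP-D3(BJ)/def2-SVP.

In the gas phase one finds a barrier of 48.5 kcal/mol for the 3-chloropropyl member and of 46.7 kcal/mol for the 3,3,3-trifluoropropyl member; between the two lies a gap of 1.8 kcal/mol, the 3,3,3-trifluoropropyl member being the lower.

The barriers in a conductor-like polarizable continuum model of toluene are 48.5 kcal/mol for the 3-chloropropyl member and 46.8 kcal/mol for the 3,3,3-trifluoropropyl member: the two lie 1.7 kcal/mol apart, and the 3,3,3-trifluoropropyl member has the lower barrier.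

Going from the gas phase to the conductor-like model of toluene, the barrier of the 3-chloropropyl member moves by 0.0 kcal/mol, that of the 3,3,3-trifluoropropyl member by +0.1 kcal/mol; the gap between the two, counted as the 3,3,3-trifluoropropyl member's barrier less the 3-chloropropyl member's, changes from -1.8 kcal/mol to -1.7 kcal/mol, by 0.1 kcal/mol.

For the 157 pairs counted in this class, which 169 reactions make up, 0.4 kcal/mol is the median size of a barrier's move and 0.4 kcal/mol that of a gap's; eight of ten gaps move by 0.8 kcal/mol or less; 105 of the pairs have a gap that is called in the gas phase: in the conductor-like model of toluene the order is kept in 100 of these, turned round in none and too close to call in 5; the count takes in this pair too.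

When a further pair of the class is taken up, the gap in the gas phase carries over to the conductor-like model of toluene as it is, within 0.8 kcal/mol in eight cases of ten; a single barrier moves no further here than a gap: 0.4 kcal/mol in the median against 0.4 kcal/mol; how true the continuum model is lies outside these numbers.

For this pair the gap's move is 0.1 kcal/mol: within the 0.8 kcal/mol that covers eight cases of ten; the 3,3,3-trifluoropropyl member has the lower barrier in the gas phase and in the conductor-like model of toluene alike: the order holds.

How often such an estimate holds was counted on some computed cases of the class; for further cases it may hold less often.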